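What sits on the reacting atoms, as drawn in `Clc1ccccc1[C:1]#[N+:7][O-:9].CC(=O)[C:8]#[CH:5]>>CC(=O)[c:8]1[o:9][n:7][c:1](-c2ccccc2Cl)[cH:5]1`? C1 carries a phenyl ring with a chlorine next to its point of attachment, and N7 joins it to O9. C8 carries an acetyl group, and C5 carries a hydrogen. As drawn, from left to right, this step is a 1,3-dipolar cycloaddition of a nitrile oxide to an alkyne. C1-C5 forms, and O9-C8 forms too. The product is drawn with a ring of five atoms.

What should this step cost, judged from the structures alone? The forecaster reasoned that the acetyl group would lower the empty orbital of the alkyne and speed the addition. It expected an early transition state for an alkyne activated this way. What about the energy released? The forecaster reasoned that two new sigma bonds would form at the expense of pi bonds. It expected the new aromatic ring and the conjugated acetyl group to add to the energy released.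

Before any number can be trusted, we have to know what the number means. Unless something else is named, an energy here is an electronic energy at ωB97M-V/def2-TZVP on geometries from B3LYP-D3(BJ)/def2-SVP in the gas phase and a barrier is counted from the separated molecules. On that footing, the calculation assigns the saddle point a barrier of 12.2 kcal/mol in electronic energy above the separated molecules at ωB97M-V/def2-TZVP//B3LYP-D3(BJ)/def2-SVP in the gas phase. The blind forecast of 12.0 kcal/mol for the barrier in electronic energy above the separated molecules at ωB97M-V/def2-TZVP//B3LYP-D3(BJ)/def2-SVP in the gas phase proved 0.2 kcal/mol too low, which counts as a hit.

Does that figure survive a change in the kind of energy? Zero-point energy is the first test, and the saddle point then has a barrier of 12.6 kcal/mol in electronic energy with zero-point energy above the separated molecules at ωB97M-V/def2-TZVP//B3LYP-D3(BJ)/def2-SVP in the gas phase. Enthalpy comes next, with a barrier of 12.4 kcal/mol in enthalpy above the separated molecules at ωB97M-V/def2-TZVP//B3LYP-D3(BJ)/def2-SVP in the gas phase. What does free energy say? The computed answer is a barrier of 24.9 kcal/mol in free energy (harmonic, 1 atm) above the separated molecules at ωB97M-V/def2-TZVP//B3LYP-D3(BJ)/def2-SVP in the gas phase. Can the low modes be left as they are? Their treatment gives a barrier of 26.0 kcal/mol in free energy (low modes after Grimme, 1 atm) above the separated molecules at ωB97M-V/def2-TZVP//B3LYP-D3(BJ)/def2-SVP in the gas phase.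

Which reference state is meant, though? The standard state of a free energy for dissolved species is the reference concentration at which each species is counted, and it replaces the reference pressure of a gas. With that change the saddle point has a barrier of 23.0 kcal/mol in free energy (harmonic, 1 M) above the separated molecules at ωB97M-V/def2-TZVP//B3LYP-D3(BJ)/def2-SVP in the gas phase. The barrier, counted from the separated molecules, rises by 10.8 kcal/mol when free energy (harmonic, 1 M) takes the place of electronic energy at B3LYP-D3(BJ)/def2-SVP in the gas phase. The treated low modes then give a barrier of 24.1 kcal/mol in free energy (low modes after Grimme, 1 M) above the separated molecules at ωB97M-V/def2-TZVP//B3LYP-D3(BJ)/def2-SVP in the gas phase.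

Must the count begin at the separated molecules? Counted from the complex, the same saddle point has a barrier of 19.4 kcal/mol in electronic energy above the complex of the two partners at ωB97M-V/def2-TZVP//B3LYP-D3(BJ)/def2-SVP in the gas phase. On that zero, free energy gives a barrier of 21.0 kcal/mol in free energy (harmonic, 1 M) above the complex of the two partners at ωB97M-V/def2-TZVP//B3LYP-D3(BJ)/def2-SVP in the gas phase. How far apart do the two zeros lie? Counted from the complex of the two partners the barrier in electronic energy at B3LYP-D3(BJ)/def2-SVP in the gas phase is 9.8 kcal/mol higher than counted from the separated molecules. One caution: in a basis of this size each partner borrows the other's basis functions once the two are close, which lowers the complex and the transition state by a few kcal/mol against the separated molecules (basis-set superposition).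

Where does the step lead? The step has a -86.8 kcal/mol reaction energy in electronic energy between the separate, relaxed molecules of the two sides at ωB97M-V/def2-TZVP//B3LYP-D3(BJ)/def2-SVP in the gas phase. The blind forecast of -70.0 kcal/mol for the reaction energy in electronic energy between the separate, relaxed molecules of the two sides at ωB97M-V/def2-TZVP//B3LYP-D3(BJ)/def2-SVP in the gas phase proved 16.8 kcal/mol too high. The path has a -77.7 kcal/mol reaction energy in electronic energy between the minima at the two ends of the path at ωB97M-V/def2-TZVP//B3LYP-D3(BJ)/def2-SVP in the gas phase. The same path has a -71.5 kcal/mol reaction energy in electronic energy between the minima at the two ends of the path at B3LYP-D3(BJ)/def2-SVP in the gas phase.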